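`C[B:5](C)[O:2][C:3](c1ccccc1)=[CH2:1].[CH2:7]=[O:4]`

Two methyl groups sit on boron, B5, and a phenyl ring sits on C3, right beside the reacting atoms of this step: `C[B:5](C)[O:2][C:3](c1ccccc1)=[CH2:1].[CH2:7]=[O:4]>>C[B:5](C)[O:4][CH2:7][CH2:1][C:3](c1ccccc1)=[O:2]`. As drawn, from left to right, this step is an aldol addition of a boron enolate to an aldehyde over a ring of six in which boron passes from the enolate's oxygen to the aldehyde's. The enolate, `[CH2:1]=[C:3]([O:2][B:5](C)C)c1ccccc1`, has B5 bonded to O2, O2 bonded to C3, and C3 double-bonded to the methylene end C1. The phenyl ring stands one carbon away from C1, and C1 itself bears two hydrogens. The aldehyde, `[CH2:7]=[O:4]`, is formaldehyde: C7 bears two hydrogens and a double bond to O4, whose only partner is C7. Both carbons that meet are therefore methylene carbons with no branch on them. The product, `C[B:5](C)[O:4][CH2:7][CH2:1][C:3](=[O:2])c1ccccc1`, is one open chain, with a phenyl ketone at one end and a dimethylboron group on O4 at the other, and with C1 and C7 as two methylene groups between them. Boron has three partners on each side of the step: two methyl carbons and one oxygen. Two bonds are new on the product side, C1-C7 and B5-O4, and one is gone, O2-B5. C3-O2 rises to a double bond, while C1-C3 and O4-C7 each drop to a single bond. The geometries come from B3LYP-D3(BJ)/def2-SVP and stay the same at both levels; reaction energies are differences between the separate, relaxed molecules of the two sides; the energies are electronic, in the gas phase. This step's reaction energy is -35.0 kcal/mol at M06-2X/def2-TZVP and -35.2 kcal/mol at ωB97M-V/def2-TZVP; that is a shift of -0.2 kcal/mol. Within the class, over 70 counted steps, shifts run from -1.3 kcal/mol to -0.2 kcal/mol in eight cases of ten, with a median of -0.8 kcal/mol; this step is among those counted and lies at the upper end of that span. For a further step of this class, the class's rule gives that step's reaction energy at ωB97M-V/def2-TZVP as the one at M06-2X/def2-TZVP less 0.8 kcal/mol, usually to within 0.6 kcal/mol (how far that span reaches from its median); the margin is on the shift between the two levels alone, not on how accurate either level is; the margin, 0.6 kcal/mol, is more than half of the median's 0.8 kcal/mol: the rule tells which way the reaction energy shifts rather than by how much. On this step: -35.0 kcal/mol less 0.8 kcal/mol gives -35.8 kcal/mol; the calculation at ωB97M-V/def2-TZVP has -35.2 kcal/mol, a gap of 0.6 kcal/mol, inside the margin; taken over unchanged, the value at M06-2X/def2-TZVP would lie 0.2 kcal/mol from the one at ωB97M-V/def2-TZVP: closer than the rule's estimate.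

How often such an estimate holds was counted on some computed cases of the class; for further cases it may hold less often.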